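A: Start with what is drawn. In `C[O:3][C:5](C)(C)[NH:1][NH:2]C` the carbon C5 bears two methyl groups, the methoxy oxygen O3 and the nitrogen N1. N1 is joined to N2, and N2 bears a methyl group and the hydrogen H2.

B: And the products?

A: They are `C/[N:2]=[NH+:1]/[C-:5](C)C` and methanol, `C[OH:3]`. The bond C5-O3 breaks, the bond N2-H2 breaks, and the bond O3-H2 forms. The remaining fragment is drawn with a negative formal charge on C5 and a positive one on N1.

B: So H2 has to travel from N2 to the oxygen that leaves C5. What would one expect from the structures alone?

A: The forecaster reasoned that the lone pair on N1 could push toward C5 as the oxygen departs. It reasoned that this push would be available without any movement of the proton. The carbon-oxygen bond was therefore expected to stretch ahead of the bond from nitrogen to hydrogen.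

B: And the proton?

A: The forecaster thought that the oxygen would need to gather negative charge to be basic enough to take H2. The forecaster pictured two recognisable stages through a single transition state, and it reasoned that the proton transfer would trail the cleavage.

B: What of the position of the transition state, and its height?

A: The forecaster argued that a dipole and a separate alcohol without solvent would lie high in energy, so the transition state should look like the products. The forecaster judged that cleaving such a bond without solvent would be costly even with help from nitrogen.

B: Then let us walk the path. Conventions, please.

A: For the energies, unless something else is named, an energy here is an electronic energy at B3LYP-D3(BJ)/def2-SVP in the gas phase, and a barrier is counted from the minimum at the reactant end of the path. For the bonds, by bond order is meant the Wiberg bond order in the IAO basis.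

B: Take a point near the reactant end and look at the three bonds around O3 and H2.

A: In the calculation, 24% into the stretch of the path in which the bonds change, the electronic energy at B3LYP-D3(BJ)/def2-SVP in the gas phase stands at 24.3 kcal/mol above the minimum at the reactant end of the path; O3-H2 is 1.88 Å long (bond order 0.06), C5-O3 is 1.82 Å long (0.62), N2-H2 is 1.03 Å long (0.85).

B: Where does the transition state come?

A: On the computed path, the transition state comes at 79% of the stretch of the path in which the bonds change. The climb to it comes out as a barrier of 37.2 kcal/mol in electronic energy above the minimum at the reactant end of the path at B3LYP-D3(BJ)/def2-SVP in the gas phase.

B: Is there a second level for the same geometry?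

A: Yes, the single-point energy yields a barrier of 43.4 kcal/mol in electronic energy above the minimum at the reactant end of the path at ωB97M-V/def2-TZVP//B3LYP-D3(BJ)/def2-SVP in the gas phase.

B: How does that compare with the number put forward beforehand?

A: On the height: the blind forecast of 45.0 kcal/mol for the barrier in electronic energy above the minimum at the reactant end of the path at B3LYP-D3(BJ)/def2-SVP in the gas phase lies 7.8 kcal/mol over the calculated value.

B: Now the far side. What do the proton and the oxygen look like close to the product end?

A: There, 99% into the stretch of the path in which the bonds change, the electronic energy at B3LYP-D3(BJ)/def2-SVP in the gas phase stands at 26.6 kcal/mol above the minimum at the reactant end of the path; O3-H2 is 1.01 Å long (bond order 0.69), C5-O3 is 2.53 Å long (0.03), N2-H2 is 1.60 Å long (0.20).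

B: I want the sequence stated for each bond, not read by eye.

A: For the cleavage, C5-O3 reaches half of its change at 42% of the stretch of the path in which the bonds change. For the proton's old bond, N2-H2 reaches half of its change at 82% of that stretch, and for its new one, O3-H2 reaches half of its change at 82% of that stretch.

B: The two bonds to H2, then?

A: Along the path O3-H2 and N2-H2 change together.

B: And the verdict on the sequence?

A: The blind forecast that C5-O3 would change before N2-H2 along the path holds: along the path N2-H2 lags behind C5-O3.

B: Does this lag divide the path into parts?

A: As to the shape of the path, the forecast that the path would run in two stages does not hold: along the path the bonds change in one stage.

B: That leaves the character of the transition state itself.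

A: Regarding its position, the forecast that the transition state would be late does not hold: judged by how far the bond changes have come, the transition state is central.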